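We start with what the forecaster had on the board: the structures, the bonds that change, the level and the medium, and nothing from the calculation itself. The step on the board is `C[B:3](C)[CH2:4][C:8](c1cccc(F)c1)=[O:1]>>C[B:3](C)[O:1][C:8](c1cccc(F)c1)=[CH2:4]`. The step drawn here, read from left to right, is a 1,3-shift of boron from carbon to oxygen in an alpha-boryl ketone. Let us read the left side first. B3 carries two methyl groups and is bound to C4, a methylene carbon. C4 is bound to C8, the carbonyl carbon, and C8 also bears O1 and a benzene ring that carries a fluorine meta to C8. On the right side B3 is bound to O1, and C4 has become a methylene end. So B3-O1 forms and B3-C4 breaks, C4-C8 rises to a double bond, and C8-O1 drops to a single bond.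

What would somebody make of this with no numbers? The forecaster reasoned that a boron-oxygen bond would be much stronger than a boron-carbon bond. The forecaster concluded that the rearrangement should run strongly downhill. The forecaster pictured the empty orbital on boron drawn toward the oxygen lone pair. One would expect an early transition state, since the step should be strongly downhill and the boron should already stand close to the oxygen. In such a structure B3-C4 would be stretched only moderately, and B3-O1 would still be a fairly long contact. The forecaster thought that twisting the boron group toward the oxygen would cost something. The forecaster judged that the Lewis acidity of the boryl group would keep that cost in check.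

Now we turn to the calculation, and to the two bonds at boron. The optimised reactant has B3-C4 at 1.60 Å at the reactant end of the path. Moving along the path, we find B3-C4 at 1.89 Å at the transition state. The forecast of 1.95 Å for B3-C4 came out 0.06 Å too long, which counts as a hit. On the oxygen side the optimised saddle structure has B3-O1 at 1.56 Å. The forecast of 1.85 Å for B3-O1 came out 0.29 Å too long. The optimised product has B3-O1 at 1.38 Å at the product end of the path.

How far has each bond come? Before we answer, note that by bond order is meant the Wiberg bond order in the IAO basis, by charge the IAO charge, at B3LYP-D3(BJ)/def2-SVP. The new bond shows a B3-O1 bond order of 0.72 at the transition state, and the breaking one shows a B3-C4 bond order of 0.54. Along the chain from C4 to O1 we find a C4-C8 bond order of 1.31 and a C8-O1 bond order of 1.31. B3-O1 stands at 59% of its change in bond order, and B3-C4 stands at 43% of its change in bond order. On average the two forming and breaking bonds stand at 51% of their change in bond order. At the transition state, B3-O1 is further along than B3-C4. The path has a single stage. The blind forecast that the transition state would be early does not hold: the transition state is central.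

For the atoms themselves, boron gives us B3 with a charge of 0.37 e at the reactant end of the path and B3 with a charge of 0.33 e at the transition state. Oxygen gives us O1 with a charge of -0.41 e at the reactant end of the path and O1 with a charge of -0.36 e at the transition state.

Now for the energies: what follows is electronic energy at ωB97M-V/def2-TZVP on geometries from B3LYP-D3(BJ)/def2-SVP in the gas phase wherever nothing else is named, with each barrier counted from the reactant at its lowest located minimum. Across the arrow we have a reaction energy in electronic energy between the separate, relaxed molecules of the two sides at ωB97M-V/def2-TZVP//B3LYP-D3(BJ)/def2-SVP in the gas phase that comes to -16.0 kcal/mol. The medium comes next on the board. Going from the gas phase to a conductor-like polarizable continuum model of toluene at B3LYP-D3(BJ)/def2-SVP, in electronic energy, moves the barrier, counted from the reactant at its lowest located minimum, by 0.8 kcal/mol, which counts as about the same. Going from the gas phase to a conductor-like polarizable continuum model of acetonitrile at B3LYP-D3(BJ)/def2-SVP, in electronic energy, raises the barrier, counted from the reactant at its lowest located minimum, by 1.4 kcal/mol. And how high is the barrier itself? Keeping the structures of the saddle point and of the minima on both sides as B3LYP-D3(BJ)/def2-SVP gave them, the barrier in electronic energy above the reactant at its lowest located minimum in the gas phase is 9.6 kcal/mol at B3LYP-D3(BJ)/def2-SVP, 8.8 kcal/mol at B3LYP/6-31G(d), 9.7 kcal/mol at B3LYP-D3(BJ)/6-31G(d), 8.2 kcal/mol at M06-2X/def2-TZVP and 8.7 kcal/mol at ωB97M-V/def2-TZVP. The blind forecast of 15.0 kcal/mol for the barrier in electronic energy above the reactant at its lowest located minimum at ωB97M-V/def2-TZVP//B3LYP-D3(BJ)/def2-SVP in the gas phase came out 6.3 kcal/mol too high.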